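Start with the drawing: `Clc1ccccc1[C:4]#[N+:9][S-:3].CS[CH:2]=[CH2:6]>>CS[C@@H:2]1[S:3][N:9]=[C:4](c2ccccc2Cl)[CH2:6]1`. On the left, C4 carries an ortho-chlorophenyl ring and is tied to N9, and N9 to the terminal sulfur S3. Formal charges sit on S3, minus, and N9, plus. In the other molecule a methylthio group sits on C2, and C6 is a plain methylene end. Two bonds form, C4-C6 and S3-C2, while C6-C2 drops to a single bond and C4-N9 drops from a triple to a double bond. The product is a five-membered ring of sulfur, nitrogen and three carbons, with the chlorinated ring still on C4 and the methylthio group still on C2.

The step drawn here, read from left to right, is a 1,3-dipolar cycloaddition of a nitrile sulfide to an alkene.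

From these structures one would expect a nitrile sulfide to be a high-energy dipole with poor stabilisation. The forecaster reasoned that such a dipole should add readily even to a modestly activated alkene. The forecaster thought the electron-rich vinyl sulfide would narrow the frontier orbital gap further. It judged that the chlorinated ring on C4 would add some resistance and raise the barrier slightly. The forecaster reasoned that a reactive dipole and a pi bond would give way to two sigma bonds within a ring. The forecaster thought the weak carbon-sulfur bond would temper the energy release. It reasoned that the instability of the nitrile sulfide would compensate.

Now for the numbers. Energies are given in electronic energy at ωB97M-V/def2-TZVP//B3LYP-D3(BJ)/def2-SVP in the gas phase, unless something else is named, and a barrier is counted from the separated molecules. The calculation arrives at a barrier in electronic energy above the separated molecules at ωB97M-V/def2-TZVP//B3LYP-D3(BJ)/def2-SVP in the gas phase that comes to 8.4 kcal/mol. The blind forecast of 9.0 kcal/mol for the barrier in electronic energy above the separated molecules at ωB97M-V/def2-TZVP//B3LYP-D3(BJ)/def2-SVP in the gas phase lies 0.6 kcal/mol over the calculated value and counts as a hit.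

Next comes a barrier in electronic energy with zero-point energy above the separated molecules at ωB97M-V/def2-TZVP//B3LYP-D3(BJ)/def2-SVP in the gas phase that comes to 9.4 kcal/mol. Then the ladder reaches a barrier in enthalpy above the separated molecules at ωB97M-V/def2-TZVP//B3LYP-D3(BJ)/def2-SVP in the gas phase that comes to 8.9 kcal/mol.

The free energy of activation is the gap in free energy between the separated molecules and the saddle point, the quantity that sets how fast a step runs. The first figure of that kind is a barrier in free energy (harmonic, 1 atm) above the separated molecules at ωB97M-V/def2-TZVP//B3LYP-D3(BJ)/def2-SVP in the gas phase that comes to 22.3 kcal/mol. A different handling of the low modes leads to a barrier in free energy (low modes after Grimme, 1 atm) above the separated molecules at ωB97M-V/def2-TZVP//B3LYP-D3(BJ)/def2-SVP in the gas phase that comes to 23.1 kcal/mol. The last switch is the standard state, and here the harmonic treatment gives a barrier in free energy (harmonic, 1 M) above the separated molecules at ωB97M-V/def2-TZVP//B3LYP-D3(BJ)/def2-SVP in the gas phase that comes to 20.4 kcal/mol. The low-modes treatment in that same state gives a barrier in free energy (low modes after Grimme, 1 M) above the separated molecules at ωB97M-V/def2-TZVP//B3LYP-D3(BJ)/def2-SVP in the gas phase that comes to 21.2 kcal/mol.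

The step closes with a -30.0 kcal/mol reaction energy in electronic energy between the minima at the two ends of the path at B3LYP-D3(BJ)/def2-SVP in the gas phase. A second figure is a -40.5 kcal/mol reaction energy in electronic energy between the minima at the two ends of the path at ωB97M-V/def2-TZVP//B3LYP-D3(BJ)/def2-SVP in the gas phase. The final balance stands at a -52.1 kcal/mol reaction energy in electronic energy between the separate, relaxed molecules of the two sides at ωB97M-V/def2-TZVP//B3LYP-D3(BJ)/def2-SVP in the gas phase. The blind forecast of -52.0 kcal/mol for the reaction energy in electronic energy between the separate, relaxed molecules of the two sides at ωB97M-V/def2-TZVP//B3LYP-D3(BJ)/def2-SVP in the gas phase lies 0.1 kcal/mol over the calculated value and counts as a hit.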